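Take a look at the step as drawn: `Fc1ccc(/[C:6]([CH:1]=[CH2:5])=[CH:10]/[CH:11]=[CH:4]\[CH3:2])cc1>>Fc1ccc([C:6](=[CH:1]/[CH3:5])/[CH:10]=[CH:11]\[CH:4]=[CH2:2])cc1`. What sits on the reacting atoms? C2 is a methyl carbon, it carries H2, and it is bonded to C4. From C4 a chain of alternating double and single bonds runs through C11, C10, C6 and C1 to C5. C5 is the methylene end of a vinyl group, joined through C1 to C6. C6 carries the benzene ring, which has fluorine para to the point of attachment.

What has to change? H2-C2 breaks and H2-C5 forms. In the same step, C1-C5 drops to a single bond and C6-C1 rises to a double bond. C10-C6 drops to a single bond and C11-C10 rises to a double bond. C4-C11 drops to a single bond and C2-C4 rises to a double bond. As drawn, from left to right, this step is a [1,7]-sigmatropic hydrogen shift.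

You are dealing with one saddle point and one set of geometries. The saddle point and the minima on both sides were optimised at B3LYP-D3(BJ)/def2-SVP, and each other level you meet below is a single point on those geometries. Two questions are open. What does going to each other level do to the barrier? And how high does the barrier stand at each level?

One convention for all that comes now: what follows is electronic energy at B3LYP-D3(BJ)/def2-SVP in the gas phase wherever nothing else is named, with each barrier counted from the reactant at its lowest located minimum.

Take the shifts, beginning with the other level built on B3LYP. Set against B3LYP-D3(BJ)/def2-SVP, B3LYP/def2-SVP//B3LYP-D3(BJ)/def2-SVP raises the barrier, counted from the reactant at its lowest located minimum, by 2.0 kcal/mol, both in electronic energy in the gas phase. With a second functional on the same basis set, set against B3LYP-D3(BJ)/def2-SVP, PBE0-D3(BJ)/def2-SVP//B3LYP-D3(BJ)/def2-SVP lowers the barrier, counted from the reactant at its lowest located minimum, by 1.7 kcal/mol, both in electronic energy in the gas phase. Keep that functional and take the next basis set, and set against B3LYP-D3(BJ)/def2-SVP, PBE0-D3(BJ)/def2-TZVP//B3LYP-D3(BJ)/def2-SVP moves the barrier, counted from the reactant at its lowest located minimum, by 0.1 kcal/mol, which counts as about the same, both in electronic energy in the gas phase. With a third functional on that basis set, set against B3LYP-D3(BJ)/def2-SVP, ωB97M-V/def2-TZVP//B3LYP-D3(BJ)/def2-SVP raises the barrier, counted from the reactant at its lowest located minimum, by 6.0 kcal/mol, both in electronic energy in the gas phase.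

How high, then, does the barrier stand at each level? The barrier in electronic energy above the reactant at its lowest located minimum in the gas phase, always with the saddle point and the minima on both sides as optimised at B3LYP-D3(BJ)/def2-SVP, comes to 21.8 kcal/mol at B3LYP-D3(BJ)/def2-SVP, 23.8 kcal/mol at B3LYP/def2-SVP, 20.1 kcal/mol at PBE0-D3(BJ)/def2-SVP, 21.7 kcal/mol at PBE0-D3(BJ)/def2-TZVP and 27.8 kcal/mol at ωB97M-V/def2-TZVP.

Now for the two sides of the reaction themselves: how do they stand to each other at these levels? You start from a reaction energy in electronic energy between the separate, relaxed molecules of the two sides at B3LYP-D3(BJ)/def2-SVP in the gas phase that comes to 1.6 kcal/mol. Beside it stands a reaction energy in electronic energy between the separate, relaxed molecules of the two sides at B3LYP/def2-SVP//B3LYP-D3(BJ)/def2-SVP in the gas phase that comes to 2.7 kcal/mol. The second functional gives a reaction energy in electronic energy between the separate, relaxed molecules of the two sides at PBE0-D3(BJ)/def2-SVP//B3LYP-D3(BJ)/def2-SVP in the gas phase that comes to 1.6 kcal/mol. On the next basis set you read a reaction energy in electronic energy between the separate, relaxed molecules of the two sides at PBE0-D3(BJ)/def2-TZVP//B3LYP-D3(BJ)/def2-SVP in the gas phase that comes to 1.6 kcal/mol. Last stands a reaction energy in electronic energy between the separate, relaxed molecules of the two sides at ωB97M-V/def2-TZVP//B3LYP-D3(BJ)/def2-SVP in the gas phase that comes to 1.0 kcal/mol.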